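On seeing `O[CH:9]1[O:4][NH:8][NH:3][CH2:6]1`, the forecaster thought of a five-membered ring that should come apart into a two-atom piece and a three-atom piece. As drawn, the ring holds O4, N8, N3, C6 and C9, and C9 carries a hydroxyl group outside the ring. C6-N3 breaks and C9-O4 breaks. What remains of the carbon side is `O[CH:9]=[CH2:6]`, in which C9-C6 rises to a double bond. The heteroatom side becomes `[H]/[N:3]=[NH+:8]/[O-:4]`, in which N8-N3 rises to a double bond, and is drawn with a positive formal charge on N8 and a negative formal charge on O4.

The forecaster reasoned that two sigma bonds would have to be paid for before the new pi bonds could repay the cost. It reasoned that the three-atom product, built of heteroatoms alone, would be high in energy and would have few ways to spread its charges. The step was therefore expected to cost energy overall, and the forecaster inferred that the saddle point should lie late, close to the separating fragments. A barrier above that of an ordinary ring opening was expected on the same grounds. The forecaster argued that the hydroxyl group on C9 could support positive character there as O4 leaves with its electron pair. C9-O4 was therefore expected to be the more stretched of the two breaking bonds. The forecaster judged that C6, a plain methylene carbon, could stabilise no charge, so that C6-N3 should be stretched somewhat less. Both bonds were expected to be much longer than ordinary single bonds.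

The geometry comes next. In the optimised ring the calculation has C6-N3 measuring 1.47 Å at the reactant end of the path, and the saddle point shows C6-N3 measuring 2.00 Å at the transition state. For this carbon-nitrogen distance, the forecast of 2.02 Å for C6-N3 is 0.02 Å longer than the calculated value and counts as a hit. The carbon-oxygen bond starts with C9-O4 measuring 1.42 Å at the reactant end of the path and reaches C9-O4 measuring 2.07 Å at the transition state. The forecast of 2.15 Å for C9-O4 is 0.08 Å longer than the calculated value and counts as a hit.

How far have the bonds changed at that geometry? A convention is needed here: by bond order is meant the Wiberg bond order in the IAO basis, by charge the IAO charge, at B3LYP-D3(BJ)/def2-SVP. On that scale C6-N3 has made 51% of its change in bond order at the transition state, and C9-O4 has made 62% of its change in bond order. Of the pair, the two breaking bonds have made 57% of their change in bond order on average. The bonds that take up the released electrons show a bond order of 1.40 for C9-C6, a bond order of 1.31 for N8-N3 and a bond order of 1.23 for N8-O4. The computed path adds that along the path the bonds change in one stage, with a synchronicity of 0.90 at the transition state. On the place of the saddle point along the path, the blind forecast that the transition state would be late does not hold: this is a central transition state.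

The energies remain, and for them barriers are counted from the minimum at the reactant end of the path; unless something else is named they are given in electronic energy, in the gas phase, at M06-2X/def2-TZVP//B3LYP-D3(BJ)/def2-SVP. Between ring and fragments the calculation finds a reaction energy in electronic energy between the minima at the two ends of the path at M06-2X/def2-TZVP//B3LYP-D3(BJ)/def2-SVP in the gas phase that comes to 19.0 kcal/mol. The height of the saddle point depends on the functional: one finds a barrier in electronic energy above the minimum at the reactant end of the path at B3LYP-D3(BJ)/def2-SVP in the gas phase that comes to 36.5 kcal/mol. A second functional yields a barrier in electronic energy above the minimum at the reactant end of the path at ωB97M-V/def2-TZVP//B3LYP-D3(BJ)/def2-SVP in the gas phase that comes to 46.7 kcal/mol. The reference value is a barrier in electronic energy above the minimum at the reactant end of the path at M06-2X/def2-TZVP//B3LYP-D3(BJ)/def2-SVP in the gas phase that comes to 47.8 kcal/mol. Against this number, the blind forecast of 37.0 kcal/mol for the barrier in electronic energy above the minimum at the reactant end of the path at M06-2X/def2-TZVP//B3LYP-D3(BJ)/def2-SVP in the gas phase lies 10.8 kcal/mol under the calculated value.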